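In `C[C:4](=[O:8])[CH:7]=[C:10]=[O:9].C1CC1[C:2]#[CH:3]>>C[c:4]1[o:8][cH:3][c:2](C2CC2)[c:10](=[O:9])[cH:7]1`, O8-C3 and C10-C2 have to be made, but which bonds have to be broken, and what is each molecule?

The step drawn here, read from left to right, is a [4+2] cycloaddition of an alpha-oxoketene with an alkyne to a 4H-pyran-4-one.

The first molecule, `C[C:4](=[O:8])[CH:7]=[C:10]=[O:9]`, is an open chain that holds a ketone and a ketene: O8 is the ketone oxygen on C4, C10 is the central carbon of the ketene, and C7-C10 is the carbon-carbon double bond of the ketene. Its partner `[CH:3]#[C:2]C1CC1` is a terminal alkyne with C3-C2 as its triple bond. The product `C[c:4]1[cH:7][c:10](=[O:9])[c:2](C2CC2)[cH:3][o:8]1` is a single molecule with a ring of six members. Two bonds form, O8-C3 and C10-C2, and these are the two that close the ring. No atom leaves either molecule, and no bond between two atoms is lost outright; the rest of the change lies in the drawn bond orders. O8-C4 drops to a single bond, which makes O8 the ring oxygen. C4-C7 rises to a double bond. C7-C10 drops to a single bond. C3-C2 drops from a triple to a double bond. The ketene carbon C10 ends as the ketone carbon of the ring, with O9 as its oxygen. As for what sits at the reacting atoms, C3 carries a hydrogen and C2 the cyclopropyl group, so O8 bonds to the hydrogen-bearing end of the alkyne and C10 to the cyclopropyl-bearing end. C4 carries the methyl group, and C7 carries a hydrogen.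

Energies, geometries and harmonic frequencies alike come from B3LYP-D3(BJ)/def2-SVP, gas phase; for both reaction energies the reactant side's energy is taken off the product side's: a difference between the separate, relaxed molecules of the two sides; the class is one in which two molecules become one; 298.15 K, every species an ideal gas at 1 atm. A correction of +19.5 kcal/mol leads from this step's reaction energy of -62.6 kcal/mol in electronic energy to -43.1 kcal/mol in free energy. By itself the entropy term is +15.2 kcal/mol: of two molecules' translation and rotation only one molecule's is left in the product; beside the entropy term stands +4.3 kcal/mol of zero-point energy and thermal enthalpy. Over 22,021 computed steps of every class in which two molecules become one (up to 28 non-hydrogen atoms), the corrections have their median at +18.1 kcal/mol; +16.1 kcal/mol to +19.7 kcal/mol holds four in five; so a step of no known class is estimated by its electronic reaction energy plus 18.1 kcal/mol, with 2.0 kcal/mol as the margin. The margin is too narrow for some kinds of joining, though, whose correction is only about 15 kcal/mol. In this one class 277 steps are counted: median correction +18.8 kcal/mol, four fifths of them between +17.5 kcal/mol and +20.1 kcal/mol; the step told here stands inside that range. With the class known, add 18.8 kcal/mol to a further step's electronic reaction energy to get the one in free energy, with a margin of 1.3 kcal/mol (how far that range reaches from its median); such a margin covers the correction alone and says nothing of how accurate either reaction energy is. On this step, by the count of molecules alone, -62.6 kcal/mol plus 18.1 kcal/mol gives -44.5 kcal/mol, 1.4 kcal/mol from the computed -43.1 kcal/mol: inside the count's margin of 2.0 kcal/mol. By the class's rule the estimate is -62.6 kcal/mol plus 18.8 kcal/mol, or -43.8 kcal/mol: a gap of 0.7 kcal/mol to the computed -43.1 kcal/mol, inside that rule's margin of 1.3 kcal/mol; on this step the class's rule is the closer of the two.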